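What could the forecaster know before any calculation? It had the drawing, `N#CC[N:6]=[N+:4]=[N-:9].CC(C)[C:1]1=[CH:2]CCC1>>CC(C)[C@:1]12CCC[C@H:2]1[N:9]=[N:4][N:6]2CC#N`, and it had the level, the medium and the list of bonds that change. What it lacked was every number of the calculation: no length, no energy, no charge. What, then, can be read from the drawing alone?

The step drawn here, read from left to right, is a 1,3-dipolar cycloaddition of an azide to an alkene. Partner A is `N#CC[N:6]=[N+:4]=[N-:9]`, which bears N4, N6 and N9, and partner B is `CC(C)[C:1]1=[CH:2]CCC1`, which bears C1 and C2. N6 carries the cyanomethyl group, C1 carries the isopropyl group, and C2 carries one hydrogen. Two bonds form, N6-C1 and N9-C2, and they close a ring of N6, N4, N9, C2 and C1. C1-C2 drops to a single bond, and so does N6-N4. The new ring shares those two carbons with the five-membered carbon ring of the alkene.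

What could be reasoned from that much? The forecaster reasoned that the cyano group would lower the empty orbital of the azide. It expected the alkene, with its three alkyl substituents, to donate toward the azide. The forecaster judged that the terminal nitrogen N9 would be the most electrophilic end of the azide. It reasoned that the larger coefficient of the alkene would sit on the less substituted C2, so N9-C2 should be the shorter forming bond. The forecaster argued that the isopropyl group on C1 and the cyanomethyl chain on N6 would resist meeting, so N6-C1 should stay clearly longer.

The barrier called for a separate line of thought. The forecaster reasoned that an azide should add slowly to an unactivated alkene. It expected the trisubstituted alkene to add a further cost, and it thought the cyano group would offset that cost only in part. The forecaster assumed that joining two molecules into a tight bicyclic arrangement would carry a large entropic penalty. Its picture of the saddle point was of forming bonds that would stand between van der Waals contact and their final lengths. The forecaster pictured the azide as only partly bent. It concluded that the transition state would be central.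

Each of these claims needs its own test, and the first question is whether a single saddle point links the two ends at all. The calculation locates one with a single imaginary frequency of 321i cm-1, and along the path the bonds change in one stage. The reacting atoms there form a ring of five atoms.

How long is each forming bond at that point? The optimised structure has N6-C1 measuring 2.28 Å at the transition state, and the forecast of 2.35 Å for N6-C1 turned out 0.07 Å too long, which counts as a hit. At the opposite end of the azide stands N9-C2 measuring 2.11 Å. The forecast of 2.10 Å for N9-C2 turned out 0.01 Å too short, which counts as a hit. For scale, the product end of the path has N6-C1 measuring 1.48 Å at the product end of the path and N9-C2 measuring 1.48 Å.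

Lengths alone give no measure of progress, so what else has to be known? The charges are IAO charges and the bond orders are of Wiberg's kind, in the IAO basis, at B3LYP-D3(BJ)/def2-SVP. The forming pair shows a bond order of 0.25 for N6-C1 at the transition state and a bond order of 0.36 for N9-C2. The old carbon link keeps a bond order of 1.49 for C1-C2, and the azide chain shows a bond order of 1.39 for N6-N4 beside a bond order of 2.08 for N4-N9. On average the two forming bonds stand at 32% of their change in bond order. On the look of the saddle point as a whole, the blind forecast that the transition state would be central does not hold: the saddle point is early.

How much charge crosses between the two molecules by then? Partner A has taken up 0.16 e of charge at the transition state, and partner B has given up 0.16 e of charge at the transition state. And the frontier orbitals on each side? The gap from the HOMO of partner A to the LUMO of partner B at B3LYP-D3(BJ)/def2-SVP, 8.5 eV, is larger than the gap from the HOMO of partner B to the LUMO of partner A at B3LYP-D3(BJ)/def2-SVP, 4.7 eV.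

Any talk of cost needs its terms fixed first. Unless something else is named, an energy here is a free energy (harmonic, 1 M) at ωB97M-V/def2-TZVP on geometries from B3LYP-D3(BJ)/def2-SVP in the gas phase and a barrier is counted from the separated molecules. What does it take to bend each molecule into its saddle-point shape? The electronic distortion energy of partner B at B3LYP-D3(BJ)/def2-SVP in the gas phase, 7.3 kcal/mol, is smaller than that of partner A, 22.1 kcal/mol. What does the contact between the bent molecules bring? The calculation arrives at an electronic interaction energy of -20.6 kcal/mol between the two distorted partners at the transition state at B3LYP-D3(BJ)/def2-SVP in the gas phase.

What separates the two ends of the step? Between them lies a reaction energy of -19.0 kcal/mol in free energy (harmonic, 1 M) between the separate, relaxed molecules of the two sides at ωB97M-V/def2-TZVP//B3LYP-D3(BJ)/def2-SVP in the gas phase.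

That leaves the height of the climb, and a sceptic asks how much of it depends on the kind of energy and the method. The electronic figure comes with an 8.9 kcal/mol barrier in electronic energy above the separated molecules at B3LYP-D3(BJ)/def2-SVP in the gas phase. On the geometries optimised at B3LYP-D3(BJ)/def2-SVP, the saddle point's and those of the minima on both sides, the barrier in free energy (harmonic, 1 M) above the separated molecules in the gas phase comes to 21.4 kcal/mol at B3LYP-D3(BJ)/def2-SVP, 25.6 kcal/mol at M06-2X/6-31G(d), 31.5 kcal/mol at M06-2X/def2-TZVP, 22.0 kcal/mol at PBE0-D3(BJ)/def2-SVP and 28.4 kcal/mol at ωB97M-V/def2-TZVP. The blind forecast of 30.0 kcal/mol for the barrier in free energy (harmonic, 1 M) above the separated molecules at ωB97M-V/def2-TZVP//B3LYP-D3(BJ)/def2-SVP in the gas phase turned out 1.6 kcal/mol too high, which counts as a hit.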